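`CC[S@@:2](=O)[O:7][CH2:3][C:1]#[C:9]C#N`

A: Begin with the ring of five reacting atoms, S2, O7, C3, C1 and C9, in the step `CC[S@@:2](=O)[O:7][CH2:3][C:1]#[C:9]C#N>>CC[S@@:2](=O)(=[O:7])[C:9](C#N)=[C:1]=[CH2:3]`.

B: The step drawn here, read from left to right, is a [2,3] rearrangement of a propargyl sulfinate to an allenyl sulfone.

A: Walk round the ring. S2 is bonded to O7, O7 to C3, C3 to C1 and C1 to C9, and the gap between C9 and S2 is the one that has to close.

B: So which bonds change as drawn?

A: C9-S2 forms and C3-O7 breaks. Three more bonds are drawn differently on the two sides: C9-C1 is triple on the left and double on the right, C1-C3 is single on the left and double on the right, and O7-S2 is single on the left and double on the right.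

B: What sits on the reacting atoms?

A: C9 carries the cyano group. S2 carries the ethyl group and its other oxygen. C3 is a methylene end, and C1 has no substituent of its own.

B: Then the open questions. How long are the two bonds at the saddle point, and which has come further? What happens to the charges on S2 and C9?

A: The optimised saddle point has C9-S2 at 1.99 Å and C3-O7 at 1.55 Å at the transition state, with a single imaginary frequency of 172i cm-1. Set these beside C3-O7 at 1.42 Å at the reactant end of the path and C9-S2 at 1.85 Å at the product end of the path.

B: And how far has each bond come?

A: The charges are IAO charges and the bond orders are of Wiberg's kind, in the IAO basis, at B3LYP-D3(BJ)/def2-SVP. The two bonds show a C9-S2 bond order of 0.54 at the transition state and a C3-O7 bond order of 0.77. C9-S2 stands at 81% of its change in bond order, and C3-O7 stands at 20% of its change in bond order. C9-S2 is further along than C3-O7 at the transition state.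

B: Which of the two carries the motion of the imaginary mode?

A: Of the stretching of the two forming and breaking bonds in the imaginary mode, C9-S2 makes up 91%.

B: Where does that place the saddle point between reactant and product?

A: The two forming and breaking bonds have made 50% of their change in bond order on average at the transition state. In the calculation, this is a central transition state, with a synchronicity of 0.40 at the transition state.

B: And the charges?

A: For the sulfur, the calculation pairs a charge of 1.21 e on S2 at the reactant end of the path with a charge of 1.62 e on S2 at the transition state. For the carbon it bonds to, the pair is a charge of -0.07 e on C9 at the reactant end of the path and a charge of -0.24 e on C9 at the transition state.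

B: How high is the climb, and where does the step end?

A: The level is ωB97M-V/def2-TZVP//B3LYP-D3(BJ)/def2-SVP in the gas phase, the energies are given in electronic energy and a barrier is counted from the reactant at its lowest located minimum, unless something else is named. The climb comes out as a 28.0 kcal/mol barrier at ωB97M-V/def2-TZVP//B3LYP-D3(BJ)/def2-SVP in the gas phase, in electronic energy, above the reactant at its lowest located minimum. The step ends at a -10.8 kcal/mol reaction energy at ωB97M-V/def2-TZVP//B3LYP-D3(BJ)/def2-SVP in the gas phase, in electronic energy, between the reactant and the product, each at its lowest located minimum.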